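How far does the barrier of this step move between two kinds of calculation, and what should I allow for on another step of its class?

Let us begin with the groups at the reacting atoms, as drawn: `[CH:4]#[N+:5][S-:3].CO[C@@H](C)[CH:7]=[O:6]>>CO[C@@H](C)[C@H:7]1[S:3][N:5]=[CH:4][O:6]1`. C4 carries one hydrogen and is otherwise bonded only to N5. S3 is a terminal atom, bonded to N5 alone. C7 carries one hydrogen and is doubly bonded to O6, and next to C7 stands a stereocentre with a methoxy group, a methyl group and a hydrogen.

The step drawn here, read from left to right, is a 1,3-dipolar cycloaddition of a nitrile sulfide to a carbonyl group.

The left-hand molecule is an open chain of three heavy atoms, C4, N5 and S3, with a triple bond between C4 and N5, a formal positive charge on N5 and a formal negative charge on S3. The right-hand molecule is an aldehyde, and its carbonyl group is the reacting part. Two bonds form: C4-O6 joins the carbon end of the chain to the carbonyl oxygen, and S3-C7 joins the sulfur end of the chain to the carbonyl carbon. O6-C7 drops to a single bond. C4-N5 is drawn as a triple bond on the left and as a double bond on the right. The methoxy-bearing stereocentre takes no part in these changes.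

The product holds a new five-membered ring of C7, S3, N5, C4 and O6, and it carries no formal charges. C7 now bears its hydrogen, S3, O6 and the side chain, and it is drawn as a new stereocentre. C4 now bears its hydrogen, O6 and a double bond to N5.

Counted from the separated molecules: electronic energies, gas phase, geometries from B3LYP-D3(BJ)/def2-SVP throughout. 2.3 kcal/mol at B3LYP-D3(BJ)/def2-SVP, 4.3 kcal/mol at ωB97M-V/def2-TZVP: this step's barrier moves by +2.0 kcal/mol between the two. That move has a median of +2.8 kcal/mol in its class (42 steps computed alike) and runs from +2.0 kcal/mol to +3.9 kcal/mol in eight of ten: this step lies at the lower edge of that span. Add the class's median to a barrier at B3LYP-D3(BJ)/def2-SVP: in eight of ten or more of these steps the sum lay within 1.1 kcal/mol of the barrier at ωB97M-V/def2-TZVP; on a next step of the class allow for as much. This step's own sum, 5.1 kcal/mol, misses its barrier at ωB97M-V/def2-TZVP by 0.8 kcal/mol: within the allowance; without the median added the miss is 2.0 kcal/mol; this step is itself among the 42 steps counted.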